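Two molecules meet here. `C/[CH:6]=[CH:9]/[CH:7]=[CH2:3]` is a diene with a methyl group on C6, one of its two ends; the other end, C3, is a bare methylene. `C[C:8]#[C:5]C#N` is an alkyne whose triple bond joins C5, which bears the cyano group, to C8, which bears a methyl group.

Which bonds can form? Each end of the diene can reach each end of the alkyne, and two pairings exist. The meta path is `C/[CH:6]=[CH:9]/[CH:7]=[CH2:3].C[C:8]#[C:5]C#N>>C[C@@H:6]1[CH:9]=[CH:7][CH2:3][C:5](C#N)=[C:8]1C`, and the ortho path is `C/[CH:6]=[CH:9]/[CH:7]=[CH2:3].C[C:8]#[C:5]C#N>>C[C@@H:6]1[CH:9]=[CH:7][CH2:3][C:8](C)=[C:5]1C#N`. On the meta path C3-C5 and C6-C8 form; on the ortho path C3-C8 and C6-C5 form. Both close a six-membered ring. In both, C3-C7 and C9-C6 drop to a single bond, C5-C8 drops from a triple to a double bond and C7-C9 rises to a double bond. In the meta product C6 and its methyl group sit beside C8 and its methyl group; in the ortho product C6 sits beside C5 and its cyano group.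

Which pairing should have the lower barrier? The forecaster reasoned that the methyl group on C6 would enlarge the coefficient at C3 in the highest occupied orbital of the diene. It reasoned that the cyano group would leave the larger coefficient of the lowest empty orbital on C8. The forecaster expected that joining these two large coefficients on the ortho path would be electronically favourable, while the meta path would pair a large coefficient with a small one. The forecaster judged that a slim cyano group next to the methyl on C6 would cause mild trouble, and that a methyl next to that methyl would be at least as bad. The forecaster thought that an alkyne would show a shallow preference between the two pairings. The forecaster expected that the ortho path would have the lower barrier and guessed a figure for the gap.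

Unless something else is named, barriers are counted from the separated molecules and given in electronic energy, in the gas phase, at ωB97M-V/def2-TZVP//B3LYP-D3(BJ)/def2-SVP. First, the two barriers side by side. The blind forecast that the ortho path would have the lower barrier holds: the barrier in electronic energy above the separated molecules at ωB97M-V/def2-TZVP//B3LYP-D3(BJ)/def2-SVP in the gas phase on the meta path, 23.6 kcal/mol, is higher than that on the ortho path, 22.1 kcal/mol. Now the gap. The blind forecast of 1.5 kcal/mol for the gap by which the ortho path would lie below the other, both barriers taken in electronic energy above the separated molecules at ωB97M-V/def2-TZVP//B3LYP-D3(BJ)/def2-SVP in the gas phase, came out exactly right, which counts as a hit.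

Does the calculation set one path apart? The ortho path is favoured over the meta path, of the paths computed, and the barrier in electronic energy above the separated molecules at ωB97M-V/def2-TZVP//B3LYP-D3(BJ)/def2-SVP in the gas phase of the ortho path lies 1.5 kcal/mol below that of the meta path.

What does the method behind the geometries give? The barrier in electronic energy above the separated molecules at B3LYP-D3(BJ)/def2-SVP in the gas phase on the meta path, 18.7 kcal/mol, is higher than that on the ortho path, 14.8 kcal/mol.

And the two products? The reaction energy in electronic energy between the separate, relaxed molecules of the two sides at ωB97M-V/def2-TZVP//B3LYP-D3(BJ)/def2-SVP in the gas phase on the meta path, -62.0 kcal/mol, is higher than that on the ortho path, -63.1 kcal/mol.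

That leaves the transition states themselves, each with a ring of six reacting atoms. The charges are IAO charges and the bond orders are of Wiberg's kind, in the IAO basis, at B3LYP-D3(BJ)/def2-SVP. On their place along the path, the transition state is early in both paths. The two paths are about the same in the mean share of their change in bond order that the two forming bonds have made and the charge on C3, all at the transition state.

Do the two forming bonds keep pace with each other? Taking the meta path, at the meta transition state, C6-C8 and C3-C5 are about equally far along. For the ortho path, at the ortho transition state, C6-C5 is less advanced than C3-C8. As one number for each path, the synchronicity at the meta transition state, 0.96, is larger than that at the ortho transition state, 0.61.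

How is charge spread over the reacting carbons? At the diene end that bears the methyl group, the charge on C6 at the meta transition state, -0.10 e, is more negative than that at the ortho transition state, -0.06 e. The alkyne carbons of the meta path carry a charge of -0.11 e on C5 at the meta transition state and a charge of 0.02 e on C8. Those of the ortho path carry a charge of -0.13 e on C5 at the ortho transition state and a charge of 0.03 e on C8.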